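`COC(=O)[c:1]1[n:9][n:6][cH:7][n:3][n:10]1.CO[C:5]#[CH:4]`

Question: which bonds does the step between a tetrazine ester and methoxyacetylene make and lose, and how does the step stand within its class?

The ester group sits on C1 of `COC(=O)[c:1]1[n:9][n:6][cH:7][n:3][n:10]1`, and C7, opposite it in the ring, carries a hydrogen. The methoxy group sits on C5 of `CO[C:5]#[CH:4]`, and C4, the other end of the triple bond, carries a hydrogen. The step as drawn is `COC(=O)[c:1]1[n:9][n:6][cH:7][n:3][n:10]1.CO[C:5]#[CH:4]>>COC(=O)[C@:1]12[N:9]=[N:6][C@H:7]([N:3]=[N:10]1)[C:5](OC)=[CH:4]2`. The step drawn here, read from left to right, is a Diels-Alder reaction of an azine with an alkyne.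

The azine ring has six atoms, four of them nitrogen and two carbon. On the product side, `COC(=O)[C@:1]12[N:9]=[N:6][C@H:7]([N:3]=[N:10]1)[C:5](OC)=[CH:4]2` is a bridged bicyclic compound with C1 and C7 as its bridgeheads, linked by three bridges of two atoms each: N9-N6, N10-N3 and C4-C5. C1-C4 forms between the ester-bearing carbon and the hydrogen-bearing end of the alkyne, and C7-C5 forms between the ring's hydrogen-bearing carbon and the methoxy-bearing end. No bond is lost as drawn. C4-C5 is triple in the alkyne and double in the product; N9-N6 and N10-N3 are double in the product, and C1-N9, C1-N10, N3-C7 and N6-C7 are single there.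

By reaction energy is meant the difference between the separate, relaxed molecules of the two sides; all energies are electronic energies in the gas phase; both levels are run on one set of geometries, from B3LYP-D3(BJ)/def2-SVP. At B3LYP-D3(BJ)/def2-SVP this step's reaction energy is -53.0 kcal/mol; at B3LYP-D3(BJ)/def2-TZVP it is -48.4 kcal/mol; the shift is +4.6 kcal/mol. Among the 182 steps counted for this class, shifts run from +4.1 kcal/mol to +6.1 kcal/mol in eight cases of ten, with a median of +5.2 kcal/mol; among those counted, this step lies inside that span. Given a further step of the class, add 5.2 kcal/mol to its reaction energy at B3LYP-D3(BJ)/def2-SVP to estimate the one at B3LYP-D3(BJ)/def2-TZVP; 1.1 kcal/mol is the margin, as far as that span reaches from the median; the margin tells how well the one level can stand in for the other in this class, not how accurate either is. This step by the rule: -53.0 kcal/mol plus 5.2 kcal/mol comes to -47.8 kcal/mol, against -48.4 kcal/mol at B3LYP-D3(BJ)/def2-TZVP, 0.6 kcal/mol away, inside the margin; without the median shift the two values lie 4.6 kcal/mol apart.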